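Let us start with what the forecaster could see, and what not. It had the two drawn structures, the list of bonds that change, and the question; it had no geometry and no energy. We put the same thing on the board: `[H]/N=[CH:5]\[C:7](=N/[H])[C:8](C)=[CH2:3]>>[H]/N=[CH:5]\[CH2:3][C:8](C)=[C:7]=N`. In the reactant, C5 is the carbon of an iminomethyl group and it hangs on C7, which is itself an imine carbon. C7 is joined to C8, and C8 carries a methyl group and the terminal methylene C3. Reading across the arrow, C7-C5 breaks and C5-C3 forms. The iminomethyl group moves from one end of the three-carbon unit C7, C8, C3 to the other end. No bond to hydrogen is touched. With the migrating carbon counted in, the reacting atoms C5, C7, C8 and C3 form a ring of four atoms at the saddle point.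

Now the reasoning from the structures alone. The forecaster reasoned that a shift of a carbon group across such a three-carbon frame would be disfavoured by its orbitals. It thought the pi system and the nitrogen lone pair of the migrating imine could ease the cost somewhat. The forecaster pictured a process close to partial homolysis, so that both changing carbon-carbon bonds should be long at the top. It expected the barrier to be high all the same. The forecaster judged that the two ends of the frame would be treated almost alike, so that the transition state should be central. It guessed that the breaking bond would be slightly shorter than the forming one.

We turn to the geometry that the calculation delivers. The old bond begins with a C7-C5 distance of 1.50 Å at the reactant end of the path, and the optimised saddle point has a C7-C5 distance of 2.08 Å at the transition state. For this breaking bond, the forecast of 2.10 Å for C7-C5 is 0.02 Å longer than the calculated value and counts as a hit. The new bond shows a C5-C3 distance of 2.07 Å, on its way to a C5-C3 distance of 1.51 Å at the product end of the path. The blind forecast of 2.20 Å for C5-C3 at the transition state is 0.13 Å longer than the calculated value and counts as a hit. The saddle point carries a single imaginary frequency of 825i cm-1, and in that mode C5-C3 makes up 60% of the stretching of the two forming and breaking bonds in the imaginary mode.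

How far have the two bonds come at that point? One convention before we answer: the bond orders are of Wiberg's kind, in the IAO basis and the charges are IAO charges, at B3LYP-D3(BJ)/def2-SVP. We find a C7-C5 bond order of 0.32 at the transition state and a C5-C3 bond order of 0.37. Within the frame there are a C7-C8 bond order of 1.22 and a C8-C3 bond order of 1.22. In terms of progress, C7-C5 has made 69% of its change in bond order, while C5-C3 has made 37% of its change in bond order. Over both bonds, the two forming and breaking bonds have made 53% of their change in bond order on average. Where that places the saddle point on the path: the blind forecast that the transition state would be central holds: the saddle point is central.

What remains is the height. A word on the bookkeeping: energies are given in electronic energy at ωB97M-V/def2-TZVP//B3LYP-D3(BJ)/def2-SVP in the gas phase, unless something else is named, and a barrier is counted from the minimum at the reactant end of the path. Between its two ends the step has a 7.8 kcal/mol reaction energy in electronic energy between the minima at the two ends of the path at ωB97M-V/def2-TZVP//B3LYP-D3(BJ)/def2-SVP in the gas phase. The climb to the four-membered saddle point comes out as a 90.3 kcal/mol barrier in electronic energy above the minimum at the reactant end of the path at ωB97M-V/def2-TZVP//B3LYP-D3(BJ)/def2-SVP in the gas phase. On the height, the blind forecast of 42.0 kcal/mol for the barrier in electronic energy above the minimum at the reactant end of the path at ωB97M-V/def2-TZVP//B3LYP-D3(BJ)/def2-SVP in the gas phase lies 48.3 kcal/mol under the calculated value.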